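Student: How high is the barrier when these two molecules join to a ring, and how far along does the transition state sit?

The forecaster reasoned from the drawn structures that this is a cycloaddition in which both new bonds would be made in one go. To keep the names straight: partner A is `[CH2:6]=[CH:4]/[CH:7]=[CH:3]/F`, which bears C3, C4, C6 and C7, and partner B is `[CH2:2]=[CH:1]C(N)=O`, which bears C1 and C2. As drawn, C6-C1 forms and C3-C2 forms, and the product `NC(=O)[C@H:1]1[CH2:6][CH:4]=[CH:7][C@H:3](F)[CH2:2]1` is a six-membered ring. C3 carries the fluorine, C1 carries the amide group, and C2 and C6 are the two methylene ends.

The forecaster argued that the amide group would pull the acceptor orbital of its partner down and would put the larger share of that orbital on C2. It thought that fluorine would help the other partner only weakly and would gather the donor orbital on C6. The forecaster concluded that the pairing drawn here would be the mismatched one, so that the climb should be harder than for the other pairing. It reasoned that the exo arrangement would bring no extra help from the carbonyl group. The forecaster assumed a further cost for bringing two molecules together, and from these points it guessed its barrier.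

On the lengths, the forecaster thought that the amide-bearing partner would decide the matter. The bond to the unsubstituted C2 was expected to be the tighter of the two at the saddle point, and the bond to C1 was expected to stay longer. The forecaster judged both of its lengths to be ordinary ones for such a saddle point, so it expected a central transition state.

Now to the calculation, geometry before energy. The reacting atoms form a ring of six atoms at the saddle point, in the exo arrangement with the amide carbonyl group s-cis to the reacting double bond beside it, and along the path the bonds change in one stage. The optimised saddle point has C6-C1 at 2.40 Å at the transition state. For this bond, the forecast of 2.35 Å for C6-C1 was 0.05 Å too short, which counts as a hit. The other new bond comes out as C3-C2 at 2.11 Å. The forecast of 2.15 Å for C3-C2 was 0.04 Å too long, which counts as a hit. For scale, the finished ring has C6-C1 at 1.55 Å at the product end of the path and C3-C2 at 1.52 Å.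

How far have the bonds come at that point? A word on the measure is needed here: bond orders are Wiberg bond orders in the IAO basis and charges are IAO charges, at B3LYP-D3(BJ)/def2-SVP. By this measure C6-C1 has made 29% of its change in bond order at the transition state, and C3-C2 has made 40% of its change in bond order. The average is also at hand: the two forming bonds have made 35% of their change in bond order on average. On the place of the saddle point along the path, the blind forecast that the transition state would be central does not hold: the transition state is early.

What does it cost to get there? The convention comes before any energy: barriers are counted from the separated molecules; unless something else is named they are given in free energy (low modes after Grimme, 1 M), in the gas phase, at ωB97M-V/def2-TZVP//B3LYP-D3(BJ)/def2-SVP. Bending the two molecules has its price, and the electronic distortion energy of partner A at B3LYP-D3(BJ)/def2-SVP in the gas phase, 18.7 kcal/mol, is larger than that of partner B, 9.0 kcal/mol. Against that stands an electronic interaction energy of -17.4 kcal/mol between the two distorted partners at the transition state at B3LYP-D3(BJ)/def2-SVP in the gas phase. The frontier orbitals can be consulted as well: the gap from the HOMO of partner A to the LUMO of partner B at B3LYP-D3(BJ)/def2-SVP, 5.5 eV, is smaller than the gap from the HOMO of partner B to the LUMO of partner A at B3LYP-D3(BJ)/def2-SVP, 6.0 eV. In terms of charge, partner A has given up 0.07 e of charge at the transition state.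

The functional and the basis set matter for the height of the climb: keeping the structures of the saddle point and of the minima on both sides as B3LYP-D3(BJ)/def2-SVP gave them, the barrier in free energy (low modes after Grimme, 1 M) above the separated molecules in the gas phase is 24.1 kcal/mol at B3LYP-D3(BJ)/def2-SVP, 28.0 kcal/mol at B3LYP-D3(BJ)/def2-TZVP, 25.6 kcal/mol at M06-2X/6-31G(d), 31.6 kcal/mol at ωB97X-D/def2-TZVP and 30.4 kcal/mol at ωB97M-V/def2-TZVP. The ring, once closed, lies at a -31.9 kcal/mol reaction energy in free energy (low modes after Grimme, 1 M) between the separate, relaxed molecules of the two sides at ωB97M-V/def2-TZVP//B3LYP-D3(BJ)/def2-SVP in the gas phase. The value to set against the estimate is a barrier of 30.4 kcal/mol in free energy (low modes after Grimme, 1 M) above the separated molecules at ωB97M-V/def2-TZVP//B3LYP-D3(BJ)/def2-SVP in the gas phase. As to that height, the blind forecast of 30.0 kcal/mol for the barrier in free energy (low modes after Grimme, 1 M) above the separated molecules at ωB97M-V/def2-TZVP//B3LYP-D3(BJ)/def2-SVP in the gas phase was 0.4 kcal/mol too low, which counts as a hit.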